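Let us start with what stands on the board. In `C=[CH:6][N+:5](C)(C#N)[O-:4]` the nitrogen N5 carries four groups: a methyl group, a cyano group, the oxide oxygen O4 and the vinyl carbon C6. N5 bears the formal positive charge, O4 the formal negative one, and the two are direct neighbours. C6 is one end of the vinyl double bond, with a methylene end beyond it.

Now the other side, `C=[CH:6][O:4][N:5](C)C#N`. Here C6 hangs on O4, and O4 still hangs on N5. The methyl and cyano groups stay on N5, and both formal charges are gone. The vinyl group has moved from nitrogen to the neighbouring oxygen. Two bonds change: N5-C6 breaks, and C6-O4 forms. The bond between N5 and O4 is drawn single on both sides.

C6 leaves one atom for the atom next door. At the saddle point the reacting atoms form a ring of three atoms: C6, N5 and O4.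

What do we want to know? How high is the climb to that saddle point? And how does the answer move when we keep the structures and only change the level at which we evaluate them?

A word on bookkeeping, and then the energies: what follows is electronic energy at B3LYP-D3(BJ)/def2-SVP in the gas phase wherever nothing else is named, with each barrier counted from the minimum at the reactant end of the path. The saddle point and the minima on both sides were optimised there, and the other levels are single points on those structures.

At the geometry's own level we have a 24.9 kcal/mol barrier in electronic energy above the minimum at the reactant end of the path at B3LYP-D3(BJ)/def2-SVP in the gas phase. For the step as a whole, the calculation finds a -39.5 kcal/mol reaction energy in electronic energy between the minima at the two ends of the path at B3LYP-D3(BJ)/def2-SVP in the gas phase.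

Next we turn to the second level on our list. That brings us to a 24.0 kcal/mol barrier in electronic energy above the minimum at the reactant end of the path at B3LYP/def2-SVP//B3LYP-D3(BJ)/def2-SVP in the gas phase. Set against the starting level, in electronic energy in the gas phase, the change from B3LYP-D3(BJ)/def2-SVP to B3LYP/def2-SVP//B3LYP-D3(BJ)/def2-SVP moves the barrier, counted from the minimum at the reactant end of the path, by 0.9 kcal/mol, which counts as about the same. The reaction energy comes out as a -41.7 kcal/mol reaction energy in electronic energy between the minima at the two ends of the path at B3LYP/def2-SVP//B3LYP-D3(BJ)/def2-SVP in the gas phase.

Then we go to the third level on our list. The computed result for the climb is a 27.2 kcal/mol barrier in electronic energy above the minimum at the reactant end of the path at ωB97M-V/def2-TZVP//B3LYP-D3(BJ)/def2-SVP in the gas phase. Across the step we get a -34.2 kcal/mol reaction energy in electronic energy between the minima at the two ends of the path at ωB97M-V/def2-TZVP//B3LYP-D3(BJ)/def2-SVP in the gas phase. And for the comparison with where we began, in electronic energy in the gas phase, the change from B3LYP-D3(BJ)/def2-SVP to ωB97M-V/def2-TZVP//B3LYP-D3(BJ)/def2-SVP raises the barrier, counted from the minimum at the reactant end of the path, by 2.3 kcal/mol.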